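I begin with the ring of reacting atoms at the saddle point, and I need the drawing for it: `Fc1ccc([C:9]([CH:5]=[CH2:3])=[CH2:8])cc1.O=[N+]([O-])[CH:7]=[CH2:1]>>O=[N+]([O-])[C@H:7]1[CH2:8][C:9](c2ccc(F)cc2)=[CH:5][CH2:3][CH2:1]1`. At the saddle point, C1, C3, C5, C9, C8 and C7 form a ring of six atoms, and its shape is endo. I place the atoms. C3, C5, C9 and C8 come from `[CH2:3]=[CH:5][C:9](=[CH2:8])c1ccc(F)cc1`, and C9 carries the fluorophenyl ring. C1 and C7 come from `[CH2:1]=[CH:7][N+](=O)[O-]`, and C7 carries the nitro group.

As drawn, from left to right, this step is a Diels-Alder reaction.

Now the bonds. Two bonds form: C3-C1 and C8-C7. C5-C9 rises to a double bond. C3-C5, C9-C8 and C1-C7 each drop to a single bond.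

I fix the structures next. The saddle point and the minima on both sides were optimised at B3LYP-D3(BJ)/def2-SVP. Every other level is a single point on those geometries. That leaves me with plain questions. How high is the barrier at each level? What is the reaction energy at each? How large is each shift against the geometry's own level?

What follows is electronic energy at B3LYP-D3(BJ)/def2-SVP in the gas phase, with each barrier counted from the separated molecules, wherever nothing else is named. I start from the geometry's own level, where the calculation has a 4.7 kcal/mol barrier at B3LYP-D3(BJ)/def2-SVP in the gas phase, in electronic energy, above the separated molecules. Now the single points. The first one brings a 14.9 kcal/mol barrier at B3LYP/6-31G(d)//B3LYP-D3(BJ)/def2-SVP in the gas phase, in electronic energy, above the separated molecules. The second brings a 14.8 kcal/mol barrier at B3LYP/def2-SVP//B3LYP-D3(BJ)/def2-SVP in the gas phase, in electronic energy, above the separated molecules. The third comes out as an 11.7 kcal/mol barrier at M06-2X/def2-TZVP//B3LYP-D3(BJ)/def2-SVP in the gas phase, in electronic energy, above the separated molecules. The fourth comes out as a 7.4 kcal/mol barrier at PBE0-D3(BJ)/def2-TZVP//B3LYP-D3(BJ)/def2-SVP in the gas phase, in electronic energy, above the separated molecules.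

I turn to the product side, starting again from the geometry's own level, with a -53.1 kcal/mol reaction energy at B3LYP-D3(BJ)/def2-SVP in the gas phase, in electronic energy, between the separate, relaxed molecules of the two sides. The same sequence of single points opens with a -45.0 kcal/mol reaction energy at B3LYP/6-31G(d)//B3LYP-D3(BJ)/def2-SVP in the gas phase, in electronic energy, between the separate, relaxed molecules of the two sides. Next I have a -45.9 kcal/mol reaction energy at B3LYP/def2-SVP//B3LYP-D3(BJ)/def2-SVP in the gas phase, in electronic energy, between the separate, relaxed molecules of the two sides. Then comes a -50.7 kcal/mol reaction energy at M06-2X/def2-TZVP//B3LYP-D3(BJ)/def2-SVP in the gas phase, in electronic energy, between the separate, relaxed molecules of the two sides. The last entry is a -56.0 kcal/mol reaction energy at PBE0-D3(BJ)/def2-TZVP//B3LYP-D3(BJ)/def2-SVP in the gas phase, in electronic energy, between the separate, relaxed molecules of the two sides.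

Now the shifts, level by level, in the same sequence.

In electronic energy in the gas phase, the change from B3LYP-D3(BJ)/def2-SVP to B3LYP/6-31G(d)//B3LYP-D3(BJ)/def2-SVP raises the barrier, counted from the separated molecules, by 10.2 kcal/mol.

The dispersion term comes next, on its own.

At B3LYP-D3(BJ)/def2-SVP, in electronic energy, the D3(BJ) dispersion term lowers the barrier, counted from the separated molecules, by 10.1 kcal/mol.

I go on to the two remaining levels.

In electronic energy in the gas phase, the change from B3LYP-D3(BJ)/def2-SVP to M06-2X/def2-TZVP//B3LYP-D3(BJ)/def2-SVP raises the barrier, counted from the separated molecules, by 7.0 kcal/mol.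

In electronic energy in the gas phase, the change from B3LYP-D3(BJ)/def2-SVP to PBE0-D3(BJ)/def2-TZVP//B3LYP-D3(BJ)/def2-SVP raises the barrier, counted from the separated molecules, by 2.7 kcal/mol.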